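I start at the reactant end, with two separate molecules and no bond between them. The first is `FC(F)(F)[C:2]#[N+:9][O-:6]`. I read it atom by atom. C2 carries the trifluoromethyl group. A triple bond joins C2 to N9, and N9 bears O6. N9 has the formal plus charge and O6 has the formal minus charge. The second is `FC(F)(F)Oc1cccc([CH:8]=[O:4])c1`. Here C8 is double-bonded to O4, and C8 also carries one hydrogen and a benzene ring. That ring has a trifluoromethoxy group as its other substituent.

I write the whole change down: `FC(F)(F)[C:2]#[N+:9][O-:6].FC(F)(F)Oc1cccc([CH:8]=[O:4])c1>>FC(F)(F)Oc1cccc([C@H:8]2[O:6][N:9]=[C:2](C(F)(F)F)[O:4]2)c1`.

As drawn, from left to right, this step is a 1,3-dipolar cycloaddition of a nitrile oxide to a carbonyl group.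

Now I read the right-hand side against the left. C2-O4 is a new bond. O6-C8 is a new bond. Those are the two bonds that form. O4-C8 drops to a single bond. C2-N9 is drawn triple on the left and double on the right. I walk round the new ring in the drawn product and count five atoms: carbon, oxygen, nitrogen, carbon, oxygen. In that ring, C8 holds O4 and O6, and C2 holds O4 and N9. The drawn product carries no formal charges.

That settles the drawing. The path itself is still open, and I need two conventions to follow it. For energies: barriers are counted from the complex of the two partners; unless something else is named they are given in electronic energy, in the gas phase, at B3LYP-D3(BJ)/def2-SVP. For bonds: bond orders are Wiberg bond orders in the IAO basis and charges are IAO charges.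

Where on the path does the transition state lie? The transition state comes at 37% of the stretch of the path in which the bonds change.

How high does the energy stand there, and what do C2-O4 and O6-C8 look like? 37% into the stretch of the path in which the bonds change, the electronic energy at B3LYP-D3(BJ)/def2-SVP in the gas phase stands at 18.9 kcal/mol above the complex of the two partners; C2-O4 is 1.87 Å long (bond order 0.37), O6-C8 is 2.31 Å long (0.23).

I take that as the climb for this step. The calculation gives a barrier in electronic energy above the complex of the two partners at B3LYP-D3(BJ)/def2-SVP in the gas phase that comes to 18.9 kcal/mol. Beside it I set a barrier in electronic energy above the complex of the two partners at ωB97M-V/def2-TZVP//B3LYP-D3(BJ)/def2-SVP in the gas phase that comes to 19.5 kcal/mol.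

How far have the forming bonds come by bond order at the transition state? The two forming bonds have made 30% of their change in bond order at the transition state, on average: by that measure (under 40% early, over 60% late) it is early; where it lies on the way, in per cent of the stretch, is another measure.

I go on along the path and look at C2-O4 and O6-C8 once again. 75% into the stretch of the path in which the bonds change, the electronic energy at B3LYP-D3(BJ)/def2-SVP in the gas phase stands at 1.3 kcal/mol below the complex of the two partners; C2-O4 is 1.43 Å long (bond order 0.93), O6-C8 is 1.93 Å long (0.60).

The point at 75% of that stretch is not the path's end: its energy stands 19.9 kcal/mol above the minimum at the product end of the path. The calculation finds a -21.2 kcal/mol reaction energy in electronic energy between the minima at the two ends of the path at B3LYP-D3(BJ)/def2-SVP in the gas phase. B3LYP-D3(BJ)/def2-SVP puts this step's reaction energy too high: on the same geometries ωB97M-V/def2-TZVP gives -32.7 kcal/mol.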